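Dimethylamine, a nitrogen bearing two methyl groups and one hydrogen, meets a nitrile whose cyano carbon is attached to a carbon carrying two amino groups and one hydrogen. The products are diaminomethane and dimethylcyanamide.

`C[NH:3]C.N#[C:6][CH:5](N)N>>N[CH2:5]N.C[N:3](C)[C:6]#N`

Two bonds form, C5-H3 and C6-N3. Two bonds break, N3-H3 and C5-C6. The reacting atoms form a ring of four atoms at the transition state. For the amine and the nitrile, at either end of the path the molecules lie side by side in one complex.

In the order reactant end of the path, transition state, product end, the bonds that change have these Wiberg orders (IAO basis, at B3LYP-D3(BJ)/def2-SVP): C5-H3 0.00, 0.26, 0.93; C6-N3 0.00, 0.91, 1.23; N3-H3 0.92, 0.49, 0.00; C5-C6 0.99, 0.33, 0.00.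

C6-N3 joins the cyano carbon to the amine nitrogen, and C5-H3 joins the diamino carbon to the hydrogen that the amine nitrogen carries in the drawing; at the transition state C6-N3, which forms, has gone through 74% of its change in bond order, the most among the bonds that form or break, and C5-H3, which forms, through 28%, the least.

In the mode that belongs to the single imaginary frequency of 1795i cm-1 at the transition state, C5-H3 has the largest share of the stretching of the four forming and breaking bonds: 62%.

In e, and once more in the order reactant end of the path, transition state, product end, the named atoms bear these IAO charges, at B3LYP-D3(BJ)/def2-SVP: H3 0.23, 0.27, 0.09; N3 -0.39, -0.14, -0.17; C6 0.10, 0.12, 0.20; C5 0.07, -0.13, -0.01.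

C5 is the carbon between the two amino groups, bonded to the cyano group on the reactant side and to the former H3 on the product side. In the calculation, of the three places it is at the transition state that C5 is most negative: by 0.20 e against the reactant end of the path, by 0.12 e against the product end.

N3 is the nitrogen of dimethylamine, with its two methyl groups kept throughout, H3 as its third neighbour in the reactant and C6 in the product. The computed charges show that among the named atoms N3 has become more positive by 0.25 e on the way to the transition state, more than any other.

The Wiberg orders of an atom's own changing bonds, summed at the reactant end of the path, then at the transition state, then at the product end: C5 (C5-H3 and C5-C6): 0.99, 0.59, 0.93, with its lowest value at the transition state; N3 (C6-N3 and N3-H3): 0.92, 1.40, 1.23, with its highest value at the transition state.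

Lowest at the transition state, by 0.10 or more against both ends, in 95, neither lowest nor highest by that much in 5, highest in 0: that is how the sum of the orders of an atom's changing bonds stands in every 100 named atoms, in the steps computed for this set as this one was, that have two or more such bonds and are more negative at the transition state than at either end of the path; C5 is among the 95 with the lowest sum at the transition state.

For the exchange of the cyano group and the hydrogen between the amine nitrogen and the diamino carbon, the calculation gives a barrier in electronic energy above the separated molecules at ωB97M-V/def2-TZVP//B3LYP-D3(BJ)/def2-SVP in the gas phase that comes to 84.3 kcal/mol.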